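`O=C1CC[N+:9](=[CH2:3])[N-:2]1.C[Si](C)(C)[C:1]#[CH:5]>>C[Si](C)(C)[C:1]1=[CH:5][N:2]2C(=O)CC[N:9]2[CH2:3]1` and `O=C1CC[N+:9](=[CH2:3])[N-:2]1.COB(OC)[C:1]#[CH:5]>>COB(OC)[C:1]1=[CH:5][N:2]2C(=O)CC[N:9]2[CH2:3]1`

As drawn, from left to right, either reaction is a 1,3-dipolar cycloaddition of an azomethine imine to an alkyne.

One change separates the two structures: the group on C1 of the alkyne. The trimethylsilyl member carries a silicon with three methyl groups there, the dimethoxyboryl member a boron with two methoxy groups. The other partner is the same molecule in both: a five-membered ring of N2, N9, two methylene carbons and a carbonyl carbon, with the carbonyl carbon bonded to N2. N9 has the formal plus charge and a double bond to the exocyclic methylene carbon C3; N2 has the formal minus charge. The alkyne is terminal: C5 bears hydrogen, C1 bears the varied group, and C1-C5 is a triple bond.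

In both reactions C3-C1 forms and N2-C5 forms. No bond breaks as drawn. C3-N9 drops to a single bond, and C1-C5 is a double bond in the product. The changed group stands directly on a reacting atom: C1 takes the new bond to C3. Each product is neutral and bicyclic: the original ring keeps its carbonyl, and a new five-membered ring of C1, C5, N2, N9 and C3 shares N2 and N9 with it. The group stays on C1, one carbon of the ring double bond.

The level and the medium stay the same throughout: B3LYP-D3(BJ)/def2-SVP, in the gas phase; one set of geometries, from B3LYP-D3(BJ)/def2-SVP, serves both kinds of energy, and the harmonic frequencies come from there too; a barrier means, for both members, the height above the separated molecules; no lower barrier is named where the two lie within 1.0 kcal/mol; for the free energies every molecule counts as an ideal gas at 1 atm and 298.15 K; at the saddle point the two molecules move as one: of two molecules' translation and rotation only one molecule's is left, and the free energy counts that loss where the electronic energy does not.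

In electronic energy one finds a barrier of 3.6 kcal/mol for the trimethylsilyl member and of 2.8 kcal/mol for the dimethoxyboryl member: the two lie 0.8 kcal/mol apart, too close to call.

In free energy the barrier is 17.7 kcal/mol for the trimethylsilyl member and 16.4 kcal/mol for the dimethoxyboryl member; the dimethoxyboryl member's is the lower by 1.3 kcal/mol.

The trimethylsilyl member's barrier moves by +14.1 kcal/mol from electronic energy to free energy, the dimethoxyboryl member's by +13.6 kcal/mol; the dimethoxyboryl member's barrier less the trimethylsilyl member's makes a gap of -0.8 kcal/mol before the change and of -1.3 kcal/mol after, a move of 0.5 kcal/mol.

Taking the counted pairs of the class together, 150 pairs of 171 reactions, barriers move by 13.8 kcal/mol in the median, gaps by 0.6 kcal/mol, each taken without its sign; in eight of ten pairs the gap moves by 1.0 kcal/mol at most; the order that is called in electronic energy, in 104 pairs, stands in free energy in 91, is turned round in none and is too close to call in 13; this pair is one of those counted.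

For a further pair of this class, the estimate of the gap in free energy is the gap in electronic energy, to within 1.0 kcal/mol in eight cases of ten; against a gap's 0.6 kcal/mol, a barrier's own median move is 13.8 kcal/mol: twice as much or more; how true the harmonic treatment is lies outside these numbers.

With 0.5 kcal/mol, the move of this pair's gap lies within the allowance of 1.0 kcal/mol; too close to call in electronic energy, the pair's order is called in free energy: the dimethoxyboryl member has the lower barrier.

How often such an estimate holds was counted on some computed cases of the class; for further cases it may hold less often.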